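`O=C[NH:4][CH:6]1C[CH2:9]1`

The ring of atoms in which the bonds change has three members at the saddle point: C6, C9 and the hydrogen H6. In the reactant `O=C[NH:4][CH:6]1C[CH2:9]1`, C6 is the ring carbon that carries the amide nitrogen N4 and the hydrogen H6, and C9 is a neighbouring methylene carbon of the cyclopropane. The product `O=C[NH+:4]=[C-:6]C[CH3:9]` is an open chain. To get there, C6-C9 breaks and the carbocycle opens. In the same step C6-H6 breaks and C9-H6 forms, so that C9 ends as a methyl group. C6 is left with two neighbours only, and the drawn product gives it a formal negative charge beside a formal positive charge on N4. N4-C6 rises to a double bond. The formyl group on N4 stays as drawn throughout.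

The saddle point and the minima on both sides were optimised at B3LYP-D3(BJ)/def2-SVP; the other two functionals are then evaluated on those same structures. How high is the climb for a hydrogen shift coupled to a ring opening, and how much does the number move when the functional and the basis set are exchanged? On the convention, what follows is electronic energy at B3LYP-D3(BJ)/def2-SVP in the gas phase wherever nothing else is named, with each barrier counted from the minimum at the reactant end of the path. For the climb itself, with the saddle point and the minima on both sides kept as optimised at B3LYP-D3(BJ)/def2-SVP, the barrier in electronic energy above the minimum at the reactant end of the path in the gas phase comes to 61.6 kcal/mol at M06-2X/def2-TZVP, 59.8 kcal/mol at ωB97M-V/def2-TZVP and 59.4 kcal/mol at B3LYP-D3(BJ)/def2-SVP.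

What does the opened product cost against the amide? At the geometry's own functional the calculation gives a reaction energy of 29.7 kcal/mol in electronic energy between the minima at the two ends of the path at B3LYP-D3(BJ)/def2-SVP in the gas phase. The Minnesota functional gives a reaction energy of 32.9 kcal/mol in electronic energy between the minima at the two ends of the path at M06-2X/def2-TZVP//B3LYP-D3(BJ)/def2-SVP in the gas phase. The range-separated functional gives a reaction energy of 29.3 kcal/mol in electronic energy between the minima at the two ends of the path at ωB97M-V/def2-TZVP//B3LYP-D3(BJ)/def2-SVP in the gas phase.

The shifts of the barrier against the level of the optimisation are taken in the same order. According to the calculation, going from B3LYP-D3(BJ)/def2-SVP to M06-2X/def2-TZVP//B3LYP-D3(BJ)/def2-SVP, in electronic energy in the gas phase, raises the barrier, counted from the minimum at the reactant end of the path, by 2.2 kcal/mol. For the remaining functional, going from B3LYP-D3(BJ)/def2-SVP to ωB97M-V/def2-TZVP//B3LYP-D3(BJ)/def2-SVP, in electronic energy in the gas phase, moves the barrier, counted from the minimum at the reactant end of the path, by 0.4 kcal/mol, which counts as about the same.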